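`c1co[c:9]([N+:8]#[C-:6])n1`

Which of the bonds C9-C6 and C9-N8 has to be made and which has to be broken in `c1co[c:9]([N+:8]#[C-:6])n1>>c1co[c:9]([C:6]#[N:8])n1`?

The step drawn here, read from left to right, is a rearrangement of an isocyanide to a nitrile.

C9-C6 is the bond that forms, and C9-N8 is the bond that breaks. One bond forms and one breaks, and each has C9 at one end. The reactant `[C-:6]#[N+:8][c:9]1ncco1` is a five-membered ring of three carbons, one oxygen and one nitrogen, with an isocyano group as its one substituent. Two of the ring carbons are bonded to each other and each bears one hydrogen; one of these two is bonded to the ring oxygen, the other to the ring nitrogen. The third ring carbon is C9. It stands between the ring oxygen and the ring nitrogen and bears no hydrogen. Its substituent is attached through N8, the nitrogen of the isocyano group. N8 bears a formal positive charge and is triply bonded to C6, the end atom of the group. C6 bears a formal negative charge and has N8 as its one neighbour. The labelled form `c1co[c:9]([N+:8]#[C-:6])n1` marks these three atoms. The bond between C6 and N8 is drawn triple on both sides of the arrow. In the product `[N:8]#[C:6][c:9]1ncco1` the new bond C9-C6 joins the ring to the carbon of a cyano group, N8 is the end atom with C6 as its one neighbour, and both atoms are free of formal charge. The ring itself is drawn alike on both sides of the arrow.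

B3LYP-D3(BJ)/def2-SVP, gas phase, for energies, geometries and harmonic frequencies alike; in this class one molecule passes through the saddle point, and both barriers count from the reactant at its lowest located minimum. Vibrations keep half a quantum each even at absolute zero: the zero-point energy; its change on the way to the saddle point goes into the barrier. This reaction's barrier: 40.1 kcal/mol in electronic energy, 38.7 kcal/mol with zero-point energy; the correction is -1.4 kcal/mol. Four in five of 192 counted reactions of the class show a correction from -1.8 kcal/mol to -1.6 kcal/mol, median -1.6 kcal/mol. Taking 1.6 kcal/mol off the electronic barrier of each of these reactions gave the one with zero-point energy to within 0.2 kcal/mol in at least four cases in five: the margin to keep. For this reaction the median correction gives 38.5 kcal/mol, the computed barrier 38.7 kcal/mol: a gap of 0.2 kcal/mol, inside the margin.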